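On seeing `CC(C)(C)[O-:3].C1CC[CH:4]([Br:9])C1>>CC(C)(C)[O:3][CH:4]1CCCC1.[Br-:9]`, the forecaster reasoned that the three methyl groups beside the oxygen would make the approach hard. The step drawn here, read from left to right, is a bimolecular nucleophilic substitution of an alkyl halide by an anion. Partner A is `CC(C)(C)[O-:3]`, which bears O3, and partner B is `[Br:9][CH:4]1CCCC1`, which bears C4 and Br9.

The ring of partner B has five carbon atoms. C4 carries Br9 and stands between two ring methylene groups, which makes it a secondary carbon. O3-C4 forms, and C4-Br9 breaks. The forecaster expected those methylene neighbours to flank the approach path. It reasoned that both features would raise the barrier above that of a primary carbon meeting a smaller oxygen anion. The forecaster judged that the surrounding medium would stabilise the anion only modestly. It concluded that the obstruction on both partners should still push the barrier up.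

What should the saddle point look like? The forecaster expected C4-Br9 to be stretched well past its normal length because bromide should depart readily once the oxygen came near. The forecaster expected O3-C4 to stay long because the encumbered oxygen could not close in tightly. With the bromine substantially displaced and the new bond partly formed, the forecaster concluded that the transition state would be central.

What has to be known to test all this? Two distances, the state of two bonds and one barrier, and before any of them a saddle point to measure. The optimised structure has a single imaginary frequency of 329i cm-1. Which bonds carry that motion? O3-C4 makes up 53% of the stretching of the two forming and breaking bonds in the imaginary mode, and C4-Br9 makes up 47% of the stretching of the two forming and breaking bonds in the imaginary mode.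

How close has the oxygen come at that point? The path carries an O3-C4 distance of 1.43 Å at the product end of the path, and the saddle point has an O3-C4 distance of 2.53 Å at the transition state. The forecast of 2.05 Å for O3-C4 is 0.48 Å shorter than the calculated value.

And the bond that has to go? In the calculation it starts from a C4-Br9 distance of 2.03 Å at the reactant end of the path and reaches a C4-Br9 distance of 2.44 Å at the transition state. The forecast of 2.45 Å for C4-Br9 is 0.01 Å longer than the calculated value and counts as a hit.

Distances alone leave the bonding unread. The bond orders are of Wiberg's kind, in the IAO basis and the charges are IAO charges, at B3LYP-D3(BJ)/ma-def2-SVP (with p functions on hydrogen). What remains at the saddle point, and what has appeared? The structure carries an O3-C4 bond order of 0.18 at the transition state and a C4-Br9 bond order of 0.51. O3-C4 has made 18% of its change in bond order, and C4-Br9 has made 43% of its change in bond order. On average the two forming and breaking bonds stand at 31% of their change in bond order, with a synchronicity of 0.60 at the transition state. C4-Br9 is further along than O3-C4 at the transition state. Along the path the bonds change in one stage. The blind forecast that the transition state would be central does not hold: this is an early transition state.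

Has the charge moved along with the atoms? Partner A has given up 0.18 e of charge at the transition state, and partner B has taken up 0.18 e of charge at the transition state. Within partner B, the atom to watch is the bromine. Br9 moves from -0.20 e on Br9 at the reactant end of the path to -0.59 e on Br9 at the transition state.

The shape is now in hand, and the cost comes next. From here on, energies are given in free energy (harmonic, 1 M) at ωB97M-V/def2-TZVP//B3LYP-D3(BJ)/ma-def2-SVP (with p functions on hydrogen) in a conductor-like polarizable continuum model of acetonitrile, unless something else is named, and a barrier is counted from the complex of the two partners; the geometries were optimised in that medium too.

What does it take to bend each partner into its saddle-point shape? The electronic distortion energy of partner A at B3LYP-D3(BJ)/ma-def2-SVP (with p functions on hydrogen) in a conductor-like polarizable continuum model of acetonitrile, 0.1 kcal/mol, is smaller than that of partner B, 10.6 kcal/mol. Set against it comes an electronic interaction energy of -5.0 kcal/mol between the two distorted partners at the transition state at B3LYP-D3(BJ)/ma-def2-SVP (with p functions on hydrogen) in a conductor-like polarizable continuum model of acetonitrile.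

And the balance of the whole step? It stands at a -49.3 kcal/mol reaction energy in free energy (harmonic, 1 M) between the minima at the two ends of the path at ωB97M-V/def2-TZVP//B3LYP-D3(BJ)/ma-def2-SVP (with p functions on hydrogen) in a conductor-like polarizable continuum model of acetonitrile.

That leaves the height of the saddle point over the complex, and one functional is a thin basis for a single figure. On the geometries optimised at B3LYP-D3(BJ)/ma-def2-SVP (with p functions on hydrogen), the saddle point's and those of the minima on both sides, the barrier in free energy (harmonic, 1 M) above the complex of the two partners in a conductor-like polarizable continuum model of acetonitrile comes to 10.1 kcal/mol at B3LYP-D3(BJ)/ma-def2-SVP (with p functions on hydrogen), 9.0 kcal/mol at B3LYP-D3(BJ)/def2-TZVP, 12.6 kcal/mol at M06-2X/def2-TZVP, 11.8 kcal/mol at PBE0-D3(BJ)/def2-TZVP and 12.5 kcal/mol at ωB97M-V/def2-TZVP. The blind forecast of 27.0 kcal/mol for the barrier in free energy (harmonic, 1 M) above the complex of the two partners at ωB97M-V/def2-TZVP//B3LYP-D3(BJ)/ma-def2-SVP (with p functions on hydrogen) in a conductor-like polarizable continuum model of acetonitrile lies 14.5 kcal/mol over the calculated value.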